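What does the drawing show, before anyone argues about it? The reaction as drawn is `COC(=O)[c:7]1c(=O)o[cH:5][cH:9][cH:4]1.CO/[CH:8]=[CH:6]/C>>COC(=O)[C@@:7]12C(=O)O[C@@H:5]([CH:9]=[CH:4]1)[C@H:6](C)[C@H:8]2OC`. C7 carries the ester group and stands next to the ring carbonyl. C5 stands next to the ring oxygen and carries only a hydrogen. In the open-chain partner, C8 carries the methoxy group and C6 carries the methyl group. The step drawn here, read from left to right, is a Diels-Alder reaction of a 2-pyrone with an alkene. Two bonds form, C7-C8 and C5-C6. C8-C6 drops to a single bond, and C4-C9 rises to a double bond.

From the structures one would expect the ring to act as the four-carbon diene. The forecaster reasoned that the ring carbonyl and the ester group would make that ring electron-poor, and that the methoxy group would make the other partner electron-rich. The forecaster reasoned that C6 would be the nucleophilic end and that C5 would be the most electrophilic terminus. It reasoned that C5-C6 should therefore run ahead of C7-C8. The forecaster judged that the methoxy group alone would be unable to stabilise a separated charge. The forecaster expected one continuous stage through a single transition state. The forecaster reasoned that the electron-rich partner would lower the barrier and that the puckering of the ring would raise it. The forecaster assumed that the transition state would be central in the forming bonds.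

Now to the calculation. The level is B3LYP-D3(BJ)/def2-SVP in the gas phase and the energies are given in electronic energy, unless something else is named; a barrier is counted from the complex of the two partners. Bond orders are Wiberg bond orders in the IAO basis.

Take C7 and C8, then C5 and C6: how far apart do they stand on the climb? 2% into the stretch of the path in which the bonds change, the electronic energy at B3LYP-D3(BJ)/def2-SVP in the gas phase stands at 8.5 kcal/mol above the complex of the two partners; C7-C8 is 2.90 Å long (bond order 0.03), C5-C6 is 2.54 Å long (0.08).

Where on the way does the saddle point lie? The transition state comes at 35% of the stretch of the path in which the bonds change.

How high is the pass? The calculation gives a barrier of 21.4 kcal/mol in electronic energy above the complex of the two partners at ωB97M-V/def2-TZVP//B3LYP-D3(BJ)/def2-SVP in the gas phase. The level of the geometry gives a barrier of 19.3 kcal/mol in electronic energy above the complex of the two partners at B3LYP-D3(BJ)/def2-SVP in the gas phase. The blind forecast of 18.0 kcal/mol for the barrier in electronic energy above the complex of the two partners at B3LYP-D3(BJ)/def2-SVP in the gas phase lies 1.3 kcal/mol under the calculated value and counts as a hit.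

The blind forecast that the transition state would be central does not hold: the two forming bonds have made 36% of their change in bond order at the transition state, on average: by that measure (under 40% early, over 60% late) it is early; where it lies on the way, in per cent of the stretch, is another measure.

And the sequence of C5-C6 and C7-C8? The blind forecast that C5-C6 would change before C7-C8 along the path holds: along the path C5-C6 changes before C7-C8.

Where does each of the two reach the midpoint of its change? C5-C6 reaches half of its change at 33% of the stretch of the path in which the bonds change, while C7-C8 reaches half of its change at 65% of that stretch.

Now the shape of the path. The blind forecast that the path would run in one stage holds: the path has a single stage.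

How long are C7-C8 and C5-C6 once the stretch is almost run? 98% into the stretch of the path in which the bonds change, the electronic energy at B3LYP-D3(BJ)/def2-SVP in the gas phase stands at 3.9 kcal/mol below the complex of the two partners; C7-C8 is 1.76 Å long (bond order 0.81), C5-C6 is 1.55 Å long (0.96). The point at 98% of that stretch is not the path's end: its energy stands 10.1 kcal/mol above the minimum at the product end of the path. Next comes a reaction energy in electronic energy between the minima at the two ends of the path at B3LYP-D3(BJ)/def2-SVP in the gas phase that comes to -14.0 kcal/mol. B3LYP-D3(BJ)/def2-SVP puts this step's reaction energy too high: on the same geometries ωB97M-V/def2-TZVP gives -22.6 kcal/mol.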